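Exam question: which bonds change in the rearrangement `Cl/[CH:7]=[CH:9]/[O:4][CH2:8][CH:3]=[CH2:6]>>Cl[C@@H:7]([CH2:6][CH:3]=[CH2:8])[CH:9]=[O:4]`, and how high is its barrier?

The bonds change in a ring of six reacting atoms at the saddle point, running C7, C9, O4, C8, C3, C6 and back to C7, and the transition state has the chair shape. The reactant holds these six atoms as an open chain. C7 carries the chlorine and has a double bond to C9, C9 is joined through the ether oxygen O4 to the methylene carbon C8, C8 is bonded to C3, and C3 has a double bond to the terminal methylene carbon C6. The double bond between C7 and C9 is drawn with the chlorine and O4 on opposite sides. The chain ends are C7 and C6, and the reactant has no bond between them.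

The product has that bond: C7-C6 forms. At the other side of the ring atoms, O4-C8 breaks, and the ether link is lost. C9-O4 rises to a double bond. C9 and O4 are now the aldehyde group of the product. C7-C9 drops to a single bond. C3-C6 drops to a single bond, and C8-C3 rises to a double bond. The allyl group thus keeps its three carbons, now attached through C6 in place of C8, and C8 is the terminal methylene carbon of the product. No bond to chlorine stands among those that change. C7 in the product carries hydrogen, chlorine, C6 and the aldehyde carbon C9, four different groups, so it is a stereocentre, drawn with one configuration.

The second part of the question asks for an energy. Energies are electronic, at B3LYP-D3(BJ)/def2-SVP; the barrier is counted from the minimum at the reactant end of the path; each number in a solvent rests on single points at the gas-phase geometries and is set against the gas phase; 0.5 kcal/mol or less counts as about the same. For this chair transition state the calculation finds a barrier of 23.6 kcal/mol in the gas phase. In the conductor-like model acetonitrile lowers the barrier by 0.6 kcal/mol and toluene lowers it by 0.3 kcal/mol: the second counts as about the same as in the gas phase. In SMD acetonitrile lowers the barrier by 0.8 kcal/mol and toluene lowers it by 0.7 kcal/mol. Which of the two continuum models is used, the conductor-like one or SMD, moves the barrier by no more than 0.5 kcal/mol for either solvent. By charge is meant the IAO charge. The labelled atoms are, as drawn, the six chain atoms C7, C9, O4, C8, C3 and C6, and the bonds that change at them are C7-C6, which forms, O4-C8, which breaks, C9-O4 and C8-C3, which rise to double bonds, and C7-C9 and C3-C6, which drop to single bonds. The labelled atoms bear 0.16 e more charge, whatever its sign, at the transition state than at the reactant end of the path. In every 100 steps computed alike whose labelled atoms bear over 0.10 e more charge, signs aside, at the transition state, acetonitrile in the conductor-like model lowers the barrier in 64, raises it in 16 and leaves it about the same in 20: this step belongs to the 64 with the lower barrier; in SMD acetonitrile lowers this step's barrier.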